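What does exchanging the dimethylcarbamoyl group of `FC(F)(F)/[CH:5]=[CH:2]/[CH:9]=[CH2:8].CN(C)C(=O)C[CH:7]=[O:4]>>CN(C)C(=O)C[C@@H:7]1[CH2:8][CH:9]=[CH:2][C@@H:5](C(F)(F)F)[O:4]1` for the fluoro group, which gives `FC(F)(F)/[CH:5]=[CH:2]/[CH:9]=[CH2:8].FC[CH:7]=[O:4]>>FC[C@@H:7]1[CH2:8][CH:9]=[CH:2][C@@H:5](C(F)(F)F)[O:4]1`, do to the barrier and to the transition state?

In both reactions C8-C7 and C5-O4 have to form. C7-O4 drops to a single bond, C8-C9 and C2-C5 drop to single bonds, and C9-C2 rises to a double bond. A six-membered ring closes, with O4, C5, C2, C9, C8 and C7 in it.

The diene carries its trifluoromethyl group on C5 and is the same in both reactions. The change lies in the aldehyde, whose reacting atoms are C7 and O4. The exchanged group stands on the methylene carbon. That carbon is no reacting atom; it is the neighbour of C7, which gains a bond to C8. How high is the barrier in each member? What do the two new bonds look like at the transition state? Where does the step end?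

Here the level is ωB97M-V/def2-TZVP//B3LYP-D3(BJ)/def2-SVP in the gas phase, energies are told in electronic energy and a barrier is measured from the separated molecules, save where something else is named. The members are compared by their exo transition states, and the endo ones are left out. In the calculation, going from the dimethylcarbamoyl member to the fluoro member raises the barrier in electronic energy above the separated molecules at ωB97M-V/def2-TZVP//B3LYP-D3(BJ)/def2-SVP in the gas phase by 2.6 kcal/mol, from 23.4 kcal/mol to 26.0 kcal/mol.

Now the transition state of each member. Bond orders are Wiberg bond orders in the IAO basis, at B3LYP-D3(BJ)/def2-SVP. The methylene carbon carrying the exchanged group is bonded to C7, and the new bond at C7 is C8-C7. The other new bond, C5-O4, closes the ring at O4, the oxygen of the same aldehyde group. What are the lengths of these two bonds at the saddle point, and what share of its change in bond order has each made? Set side by side, the two members are about the same in the C8-C7 distance, the C5-O4 distance, the share of its change in bond order that C8-C7 has made and the share of its change in bond order that C5-O4 has made, all at the transition state. As for the place of the saddle point on the path, the transition state is central in both members.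

The step ends in `CN(C)C(=O)C[C@@H:7]1[CH2:8][CH:9]=[CH:2][C@@H:5](C(F)(F)F)[O:4]1` for the dimethylcarbamoyl member and in `FC[C@@H:7]1[CH2:8][CH:9]=[CH:2][C@@H:5](C(F)(F)F)[O:4]1` for the fluoro member, each with the trifluoromethyl group on C5. How does each end compare with its separate starting molecules? For the two ends, the reaction energy in electronic energy between the separate, relaxed molecules of the two sides at ωB97M-V/def2-TZVP//B3LYP-D3(BJ)/def2-SVP in the gas phase for the dimethylcarbamoyl member, -29.6 kcal/mol, and that for the fluoro member, -30.3 kcal/mol, are about the same.

Finally, the geometry's own level has its pair of barriers, and the barrier in electronic energy above the separated molecules at B3LYP-D3(BJ)/def2-SVP in the gas phase for the fluoro member, 19.8 kcal/mol, is higher than that for the dimethylcarbamoyl member, 15.8 kcal/mol.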